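The reactant `C[O:3][CH:6](C)[O:7][N:4]=O` has one carbon, C6, that carries two oxygen atoms, a methyl group and a hydrogen. One of the oxygens, O3, bears a methyl group. The other, O7, is bonded to N4, the nitrogen of a nitroso group. The products are `C[CH:6]=[O:7]` and `C[O:3][N:4]=O`.

Which bonds must change? O3-N4 forms, O7-N4 breaks and C6-O3 breaks, while C6-O7 rises to a double bond. The atoms O3, C6, O7 and N4 make up a ring of four atoms at the transition state, and the nitroso group passes across it from one oxygen to the other.

What would one expect from the structures alone? The forecaster reasoned that O7-N4 is the weakest bond of the molecule, so it expected the motion to start there. It pictured a lone pair of O3 reaching toward N4 as that bond stretches. The forecaster thought that O7 would then push electrons toward C6 and expel O3 with its new nitroso group, so that C6-O3 would change later than O7-N4. The forecaster concluded that the path would show two stages through one saddle point: a transfer of the nitroso group and then a cleavage at carbon. The transition state was expected to be central, with the nitroso group bridging the two oxygens. For the barrier, the forecaster argued that the four-membered ring and the breaking carbon-oxygen bond should cost energy, and it reasoned that the weak nitrogen-oxygen bond, the substituents on C6 and the new carbonyl group should keep the cost in bounds.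

Two conventions come ahead of the numbers. For the energies, the level is B3LYP-D3(BJ)/def2-SVP in the gas phase and the energies are given in electronic energy, unless something else is named; a barrier is counted from the minimum at the reactant end of the path. For the bonds, the bond orders are of Wiberg's kind, in the IAO basis.

Where does the nitroso group stand in the middle of the stretch? The things to look at are the two distances from N4 to the oxygens, and beside them the bond from C6 to O3. The calculation gives the following: 51% into the stretch of the path in which the bonds change, the electronic energy at B3LYP-D3(BJ)/def2-SVP in the gas phase stands at 29.1 kcal/mol above the minimum at the reactant end of the path; O3-N4 is 2.01 Å long (bond order 0.32), O7-N4 is 1.99 Å long (0.44), C6-O3 is 1.63 Å long (0.69).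

Where does the top of the path lie? By the calculation, the transition state lies at 62% of the stretch of the path in which the bonds change. On its position: the blind forecast that the transition state would be central holds: judged by how far the bond changes have come, the transition state is central.

How high is that top? The calculation gives a barrier of 33.2 kcal/mol in electronic energy above the minimum at the reactant end of the path at B3LYP-D3(BJ)/def2-SVP in the gas phase. With the second functional on the same geometries it gives a barrier of 38.8 kcal/mol in electronic energy above the minimum at the reactant end of the path at ωB97M-V/def2-TZVP//B3LYP-D3(BJ)/def2-SVP in the gas phase. On the height: the blind forecast of 29.0 kcal/mol for the barrier in electronic energy above the minimum at the reactant end of the path at B3LYP-D3(BJ)/def2-SVP in the gas phase came out 4.2 kcal/mol too low.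

Do the bonds change one after the other? Each bond has a mark of its own on the path. According to the calculation, O7-N4 is half changed at 42% of the stretch of the path in which the bonds change, and C6-O3 is half changed at 58% of that stretch. For the new bond, O3-N4 is half changed at 69% of that stretch. On the sequence: the blind forecast that O7-N4 would change before C6-O3 along the path has the numbers leaning in its favour: they put O7-N4 ahead, though not by enough on every measure for a firm call.

Does the path divide into parts? On its shape: the forecast that the path would run in two stages does not hold: the path has a single stage.

What remains of the four-membered ring at the product end? The bond to look at now is the one that joins N4 to the methoxy oxygen, along with the two contacts that have to be given up for acetaldehyde to leave. In the calculation, 98% into the stretch of the path in which the bonds change, the electronic energy at B3LYP-D3(BJ)/def2-SVP in the gas phase stands at 13.0 kcal/mol above the minimum at the reactant end of the path; O3-N4 is 1.52 Å long (bond order 0.91), O7-N4 is 2.48 Å long (0.01), C6-O3 is 2.44 Å long (0.03).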